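How high is the barrier of the step drawn below, and what does its transition state look like?

The drawn reaction is `[CH2:1]1CSC2(CCN(S(c3c(C)nn(c3)C)(=O)=O)CC2)O1.O=C1c2c(cccc2)C([N:6]1[O:7])=O>>C1C2(SC[CH:1]O2)CCN(S(=O)(=O)c2c(C)nn(C)c2)C1.O=C1c2c(cccc2)C([N:6]1[OH:7])=O`. The substrate carries a five-membered ring made of a spiro carbon, an oxygen, two further carbons and a sulfur. One of those two carbons, C1, is bonded to the ring oxygen and bears H1. In the phthalimide oxyl, O7 stands on N6. On the right of the arrow the former H1 sits on O7, and C1 bears one hydrogen and an unpaired electron. C1-H1 breaks and H1-O7 forms. In kind, the step is a hydrogen atom transfer to the phthalimide N-oxyl radical.

The forecaster had the drawings, the changing bonds, the method and the questions, but no number. The forecaster reasoned that an oxygen lone pair would stabilise the radical at C1. The ring should allow reasonable overlap of that lone pair with the breaking bond. The forecaster thought the sulfur too remote to offer direct stabilisation. The forecaster judged that the sulfonyl group would make the ring oxygen a little less donating, with a minor effect on the barrier. The forecaster argued that the electrophilic oxyl would meet a hydridic carbon-hydrogen bond, and that partial charge transfer would help the transition state. The forecaster thought the oxyl a fairly sluggish abstractor, and it judged that the new oxygen-hydrogen bond would be weaker than the carbon-hydrogen bond it replaced. The forecaster weighed these points into one figure for the barrier. The forecaster reasoned that the weaker new bond would put H1 nearer O7 than C1. The forecaster pictured C1-H1 stretched beyond its normal length and H1-O7 longer than a finished bond.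

The energies and coordinates were computed with the neural network potential OrbMol v2. The potential approximates ωB97M-V with def2-TZVPD. The electronic energies were corrected by a small network trained on similar steps at the potential's target DFT level. The measure is gas-phase electronic energy, from the complex of both partners.

For the breaking bond, the reactant has C1-H1 at 1.09 Å at the reactant end of the path, and the computed saddle point has C1-H1 of length 1.30 Å at the saddle point. The guess of 1.33 Å for C1-H1 lay 0.03 Å too long. The new bond appears in the product with H1-O7 measuring 0.98 Å at the product end, and the saddle point shows an H1-O7 length of 1.26 Å in the transition state. The guess of 1.19 Å for H1-O7 ended up 0.07 Å too short. The bond between N6 and O7 appears in the calculation as N6-O7 at 1.25 Å at the path's reactant end, N6-O7 at 1.33 Å at the transition state and N6-O7 at 1.37 Å at the product end.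

Now the energies. This step carries a reaction energy of 13.2 kcal/mol from start to end of the path, the products lying together as one complex. The transition state stands behind a barrier of 23.7 kcal/mol. The blind forecast of 15.0 kcal/mol for the barrier ended up 8.7 kcal/mol too low. The barrier starts from one conformer and arrangement of the partners, and a lower one may exist. Electronic energies hold no zero-point energy, and a hydrogen moves in this step.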